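One thing changes on our board: the methoxy group moves to another place on the ring. In the 4-methoxyphenyl member it stands across the ring from the methylene carbon, and in the 2-methoxyphenyl member it stands on the ring carbon right beside the one that bears the methylene carbon. Here is the first as drawn, `COc1ccc(C[S@@H+:9][SiH2-:8])cc1>>COc1ccc(C[S:9][SiH3:8])cc1`, and here is the second, `COc1ccccc1C[S@@H+:9][SiH2-:8]>>COc1ccccc1C[S:9][SiH3:8]`. In both, a hydrogen leaves the positively charged sulfur S9 for the negatively charged silicon Si8: Si8-H9 forms and S9-H9 breaks.

Where does the group we moved sit relative to these atoms? S9 carries the methylene carbon, and that carbon carries the ring. The methoxy group is on the ring. It sits further off, on no atom that changes a bond and next to none.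

What, then, does the move do to the barrier? How does the hydrogen stand between S9 and Si8 at each transition state? Where does each step end?

We take the barrier now. What follows is electronic energy at ωB97M-V/def2-TZVP on geometries from B3LYP-D3(BJ)/def2-SVP in the gas phase, with each barrier counted from the reactant at its lowest located minimum, wherever nothing else is named. From the 4-methoxyphenyl member to the 2-methoxyphenyl member the barrier in electronic energy above the reactant at its lowest located minimum at ωB97M-V/def2-TZVP//B3LYP-D3(BJ)/def2-SVP in the gas phase goes up by 1.2 kcal/mol, from 20.1 kcal/mol to 21.3 kcal/mol.

Now each saddle point. By bond order is meant the Wiberg bond order in the IAO basis, at B3LYP-D3(BJ)/def2-SVP. We start at S9, the reacting atom joined to the methylene carbon, and ask how far S9-H9 has broken; then we turn to Si8 and ask the same of Si8-H9. At the transition state of the 4-methoxyphenyl member, Si8-H9 and S9-H9 are about equally far along. Turning to the other structure, Si8-H9 and S9-H9 are about equally far along at the transition state of the 2-methoxyphenyl member. And where on the path does each saddle point stand? The transition state is central in both members. Laying the two members side by side, the two members are about the same in the mean share of their change in bond order that the two forming and breaking bonds have made, the share of its change in bond order that Si8-H9 has made, the share of its change in bond order that S9-H9 has made and the synchronicity, all at the transition state.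

Each step ends with the formal charges gone and the hydrogen on Si8, in `COc1ccc(CS[SiH3])cc1` and `COc1ccccc1CS[SiH3]`. Between the two ends of each step, the reaction energy in electronic energy between the reactant and the product, each at its lowest located minimum at ωB97M-V/def2-TZVP//B3LYP-D3(BJ)/def2-SVP in the gas phase for the 2-methoxyphenyl member, -43.8 kcal/mol, is higher than that for the 4-methoxyphenyl member, -44.9 kcal/mol. We finish on the two barriers once more, where the barrier in electronic energy above the reactant at its lowest located minimum at B3LYP-D3(BJ)/def2-SVP in the gas phase for the 4-methoxyphenyl member, 16.1 kcal/mol, and that for the 2-methoxyphenyl member, 17.0 kcal/mol, are about the same.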